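`C/[C:4](=[CH:1]/[C:3](C(F)(F)F)=[O:9])[O:7][C:2](=O)c1ccncc1`

Look at the left-hand structure and start with the acyl carbon, C2. It carries a carbonyl oxygen and a pyridine ring, and it is tied through O7 to C4. C4 also holds a methyl group and a double bond to C1. C1 carries one hydrogen and is bonded to C3, and C3 bears a trifluoromethyl group and the carbonyl oxygen O9. Here is the step as drawn: `C/[C:4](=[CH:1]/[C:3](C(F)(F)F)=[O:9])[O:7][C:2](=O)c1ccncc1>>C[C:4](/[CH:1]=[C:3](/C(F)(F)F)[O:9][C:2](=O)c1ccncc1)=[O:7]`. The step drawn here, read from left to right, is a 1,5-shift of an acyl group between the two oxygens of an enol ester of a 1,3-dicarbonyl compound.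

What has to change? O9-C2 forms and O7-C2 breaks. C3-C1 rises to a double bond, and C4-O7 rises to a double bond. C1-C4 drops to a single bond, and O9-C3 drops to a single bond. On the right, O9 carries the acyl group and O7 is the carbonyl oxygen on C4.

So how high is the saddle point between these two structures? And how does that number move when you change what you count? We need a convention for this: unless something else is named, an energy here is an electronic energy at ωB97M-V/def2-TZVP on geometries from B3LYP-D3(BJ)/def2-SVP in the gas phase, and a barrier is counted from the reactant at its lowest located minimum. For this step the calculation gives a barrier in electronic energy above the reactant at its lowest located minimum at ωB97M-V/def2-TZVP//B3LYP-D3(BJ)/def2-SVP in the gas phase that comes to 17.4 kcal/mol.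

Now go through the kinds of energy. Bring in the zero-point energy and you reach a barrier in electronic energy with zero-point energy above the reactant at its lowest located minimum at ωB97M-V/def2-TZVP//B3LYP-D3(BJ)/def2-SVP in the gas phase that comes to 16.4 kcal/mol. The enthalpy of activation is the enthalpy difference between the saddle point and the reactant. For this step you find a barrier in enthalpy above the reactant at its lowest located minimum at ωB97M-V/def2-TZVP//B3LYP-D3(BJ)/def2-SVP in the gas phase that comes to 16.1 kcal/mol. Next comes free energy, with a barrier in free energy (harmonic, 1 atm) above the reactant at its lowest located minimum at ωB97M-V/def2-TZVP//B3LYP-D3(BJ)/def2-SVP in the gas phase that comes to 17.1 kcal/mol. What about the low modes? Their treatment gives a barrier in free energy (low modes after Grimme, 1 atm) above the reactant at its lowest located minimum at ωB97M-V/def2-TZVP//B3LYP-D3(BJ)/def2-SVP in the gas phase that comes to 17.0 kcal/mol. And the standard state? The harmonic route gives a barrier in free energy (harmonic, 1 M) above the reactant at its lowest located minimum at ωB97M-V/def2-TZVP//B3LYP-D3(BJ)/def2-SVP in the gas phase that comes to 17.1 kcal/mol, and the low-mode route gives a barrier in free energy (low modes after Grimme, 1 M) above the reactant at its lowest located minimum at ωB97M-V/def2-TZVP//B3LYP-D3(BJ)/def2-SVP in the gas phase that comes to 17.0 kcal/mol.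

Now keep the geometries and vary the method. Side by side, the barrier in electronic energy above the reactant at its lowest located minimum in the gas phase, always with the saddle point and the minima on both sides as optimised at B3LYP-D3(BJ)/def2-SVP, comes to 15.5 kcal/mol at B3LYP-D3(BJ)/def2-SVP, 15.2 kcal/mol at B3LYP/6-31G(d), 19.9 kcal/mol at M06-2X/def2-TZVP, 15.6 kcal/mol at PBE0-D3(BJ)/def2-SVP and 17.4 kcal/mol at ωB97M-V/def2-TZVP. What does each change do, measured against the level of the geometries? In electronic energy in the gas phase, the change from B3LYP-D3(BJ)/def2-SVP to B3LYP/6-31G(d)//B3LYP-D3(BJ)/def2-SVP moves the barrier, counted from the reactant at its lowest located minimum, by 0.3 kcal/mol, which counts as about the same. Next, in electronic energy in the gas phase, the change from B3LYP-D3(BJ)/def2-SVP to PBE0-D3(BJ)/def2-SVP//B3LYP-D3(BJ)/def2-SVP moves the barrier, counted from the reactant at its lowest located minimum, by 0.1 kcal/mol, which counts as about the same. Then, in electronic energy in the gas phase, the change from B3LYP-D3(BJ)/def2-SVP to M06-2X/def2-TZVP//B3LYP-D3(BJ)/def2-SVP raises the barrier, counted from the reactant at its lowest located minimum, by 4.4 kcal/mol.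

What about a surrounding medium? Going from the gas phase to a conductor-like polarizable continuum model of acetonitrile at B3LYP-D3(BJ)/def2-SVP, in electronic energy, moves the barrier, counted from the reactant at its lowest located minimum, by 0.6 kcal/mol, which counts as about the same, and going from the gas phase to the SMD (solvation model based on density) continuum model of acetonitrile at B3LYP-D3(BJ)/def2-SVP, in electronic energy, moves the barrier, counted from the reactant at its lowest located minimum, by 0.4 kcal/mol, which counts as about the same. Then, going from the gas phase to a conductor-like polarizable continuum model of toluene at B3LYP-D3(BJ)/def2-SVP, in electronic energy, moves the barrier, counted from the reactant at its lowest located minimum, by 0.4 kcal/mol, which counts as about the same, and going from the gas phase to the SMD (solvation model based on density) continuum model of toluene at B3LYP-D3(BJ)/def2-SVP, in electronic energy, moves the barrier, counted from the reactant at its lowest located minimum, by 0.2 kcal/mol, which counts as about the same.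

Where does the step lead? The path has a reaction energy of 0.1 kcal/mol in electronic energy between the minima at the two ends of the path at B3LYP-D3(BJ)/def2-SVP in the gas phase. It also has a reaction energy of -0.1 kcal/mol in electronic energy between the minima at the two ends of the path at ωB97M-V/def2-TZVP//B3LYP-D3(BJ)/def2-SVP in the gas phase.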